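Start with what sits on the reacting atoms, as drawn: `CC(C)C/[N:7]=[C:1](\C)[N:8](C)[C:6](C)=O>>CC(C)C[N:7]([C:6](C)=O)/[C:1](C)=[N:8]/C`. The step drawn here, read from left to right, is a 1,3-shift of an acyl group between the two nitrogens of an amidine. On the left, C1 is the central carbon of the amidine. It bears a methyl group and is joined to both nitrogens, to N7 by a double bond and to N8 by a single bond. N7 has two neighbours: C1 and the methylene end of an isobutyl group. N8 has three neighbours: C1, a methyl group and C6. C6 is the carbonyl carbon of an acetyl group, so it bears a methyl group and a doubly bonded oxygen, and its remaining bond runs to N8. The two nitrogens are easy to tell apart in the drawing, with the isobutyl group on N7 and the methyl group on N8. Both sides of the arrow are open chains with the same atoms, and neither has a ring.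

Now the bonds. C6-N8 breaks, and C6-N7 forms as the new bond. Inside the amidine, N8-C1 rises to a double bond and C1-N7 drops to a single bond. Those four bonds are all that change, and all four lie among C1, N7, N8 and C6. No hydrogen changes its atom. The acetyl group stays intact, the methyl group stays on C1, and each nitrogen keeps its own alkyl group. In the product, N7 bears the acetyl group as its new substituent and is singly bonded to C1, while N8 now bears its methyl group and a double bond to C1.

B3LYP-D3(BJ)/def2-SVP, gas phase, for energies, geometries and harmonic frequencies alike; in this class one molecule passes through the saddle point, and both barriers count from the reactant at its lowest located minimum. Added here is the change in zero-point energy, the energy that a molecule's vibrations keep even at absolute zero. A correction of -1.6 kcal/mol leads from 29.9 kcal/mol in electronic energy to 28.3 kcal/mol with zero-point energy. 59 reactions of the class are counted: their median correction is -1.7 kcal/mol, and four of five run from -2.0 kcal/mol to -1.4 kcal/mol. For a further reaction of the class: its electronic barrier less 1.7 kcal/mol, margin 0.3 kcal/mol: enough in at least four of five counted reactions. Here: 28.2 kcal/mol with the median correction, 28.3 kcal/mol by the calculation: 0.1 kcal/mol apart, inside the margin.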